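`CC(C)(C)O[C:8](=[C:6](C)[CH3:3])[CH:2]=[O:7]`

H3-O7 has to be made and H3-C3 has to be broken in the reaction `CC(C)(C)O[C:8](=[C:6](C)[CH3:3])[CH:2]=[O:7]>>CC(C)(C)O/[C:8]([C:6](C)=[CH2:3])=[CH:2]/[OH:7]`. As drawn, from left to right, this step is a [1,5] sigmatropic shift of hydrogen from a methyl group, cis to the carbonyl group, to the oxygen of an enone or enal, giving a dienol. The reactant is an enal with a tert-butoxy group on its alpha carbon. C2 is the aldehyde carbon: it carries one hydrogen, a double bond to O7 and a single bond to C8. O7 is the carbonyl oxygen and bears no hydrogen in the reactant. C8 carries the oxygen of the tert-butoxy group and is doubly bonded to C6. C6 bears two methyl groups, and C3 is the carbon of one of them, with H3 among its three hydrogens. The atoms C3, C6, C8, C2 and O7 form an open chain of five, with H3 on one end of it in the reactant and on the other end in the product. Along that chain, C3-C6 rises to a double bond, C6-C8 drops to a single bond, C8-C2 rises to a double bond and C2-O7 drops to a single bond. The dienol has C3 as a methylene end with two hydrogens, and O7 as a hydroxyl oxygen on C2. In the steps of this class one molecule passes through the saddle point; either barrier is a height above the reactant at its lowest located minimum; energies, harmonic frequencies and geometries are from B3LYP-D3(BJ)/def2-SVP, the gas ideal, 1 atm, 298.15 K. Zero-point energy, thermal enthalpy and entropy all change on the way up; the first two changes, and minus the temperature times the third, make the electronic barrier a free energy of activation. In electronic energy the barrier is 27.9 kcal/mol, in free energy 25.6 kcal/mol: this step's correction comes to -2.3 kcal/mol. Over 225 counted steps of the class: a median correction of -1.6 kcal/mol, -2.0 kcal/mol to -1.2 kcal/mol for four in five; this step's correction lies under that range. The rule to carry over: electronic barrier less 1.6 kcal/mol gives the barrier in free energy, within 0.4 kcal/mol for at least four in five counted steps. On this step the rule predicts 26.3 kcal/mol, the calculation finds 25.6 kcal/mol, 0.7 kcal/mol away, outside the margin.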